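Question: which bonds change in this step, and how far does its barrier differ from one level of theory to another?

In `FC(F)(F)/[C:2](=[CH:5]\COC[CH:3]=[CH2:1])[CH:7]=[CH2:4]`, the trifluoromethyl group sits on C2, which is doubly bonded to C5 and also carries a vinyl group made of C7 and C4. C5 bears a methylene group that leads through an ether oxygen and a second methylene group to C3, and C3 is doubly bonded to the terminal carbon C1. The step as drawn is `FC(F)(F)/[C:2](=[CH:5]\COC[CH:3]=[CH2:1])[CH:7]=[CH2:4]>>FC(F)(F)[C:2]1=[CH:7][CH2:4][CH2:1][C@H:3]2COC[C@H:5]21`. Two bonds form, C5-C3 and C4-C1. C2-C7 rises to a double bond, while C5-C2, C7-C4 and C3-C1 each drop to a single bond. The product has a six-membered carbon ring and a five-membered ring holding the oxygen, and the two rings share C5-C3. The step drawn here, read from left to right, is an intramolecular Diels-Alder reaction.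

The saddle point and the minima on both sides were optimised at B3LYP-D3(BJ)/def2-SVP, and every other level is a single point on those structures. The ring fusion at this saddle point is cis. What does each of the other levels do to the barrier? Unless the sentence names something else, read every energy as electronic energy at B3LYP-D3(BJ)/def2-SVP in the gas phase and every barrier as measured from the reactant at its lowest located minimum.

Take first the pair of levels with one functional and two basis sets. Here, going from B3LYP-D3(BJ)/def2-SVP to PBE0-D3(BJ)/def2-SVP//B3LYP-D3(BJ)/def2-SVP, in electronic energy in the gas phase, lowers the barrier, counted from the reactant at its lowest located minimum, by 2.0 kcal/mol. For the other member of that pair, going from B3LYP-D3(BJ)/def2-SVP to PBE0-D3(BJ)/def2-TZVP//B3LYP-D3(BJ)/def2-SVP, in electronic energy in the gas phase, moves the barrier, counted from the reactant at its lowest located minimum, by 0.5 kcal/mol: the two values count as about the same. The next pair again shares a functional across two basis sets. With its first member, going from B3LYP-D3(BJ)/def2-SVP to M06-2X/6-31G(d)//B3LYP-D3(BJ)/def2-SVP, in electronic energy in the gas phase, raises the barrier, counted from the reactant at its lowest located minimum, by 2.1 kcal/mol. With its second, going from B3LYP-D3(BJ)/def2-SVP to M06-2X/6-311+G(d,p)//B3LYP-D3(BJ)/def2-SVP, in electronic energy in the gas phase, raises the barrier, counted from the reactant at its lowest located minimum, by 3.7 kcal/mol. One level remains, and going from B3LYP-D3(BJ)/def2-SVP to ωB97M-V/def2-TZVP//B3LYP-D3(BJ)/def2-SVP, in electronic energy in the gas phase, raises the barrier, counted from the reactant at its lowest located minimum, by 5.3 kcal/mol.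

What are the barriers themselves, in the same order? The reference is a barrier that comes to 17.7 kcal/mol in electronic energy above the reactant at its lowest located minimum at B3LYP-D3(BJ)/def2-SVP in the gas phase. The first pair carries a barrier that comes to 15.7 kcal/mol in electronic energy above the reactant at its lowest located minimum at PBE0-D3(BJ)/def2-SVP//B3LYP-D3(BJ)/def2-SVP in the gas phase and a barrier that comes to 17.2 kcal/mol in electronic energy above the reactant at its lowest located minimum at PBE0-D3(BJ)/def2-TZVP//B3LYP-D3(BJ)/def2-SVP in the gas phase. The second pair carries a barrier that comes to 19.8 kcal/mol in electronic energy above the reactant at its lowest located minimum at M06-2X/6-31G(d)//B3LYP-D3(BJ)/def2-SVP in the gas phase and a barrier that comes to 21.4 kcal/mol in electronic energy above the reactant at its lowest located minimum at M06-2X/6-311+G(d,p)//B3LYP-D3(BJ)/def2-SVP in the gas phase. The remaining level gives the step a barrier that comes to 23.0 kcal/mol in electronic energy above the reactant at its lowest located minimum at ωB97M-V/def2-TZVP//B3LYP-D3(BJ)/def2-SVP in the gas phase.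

And what energy separates the reactant from the product? The reference here is a -44.3 kcal/mol reaction energy in electronic energy between the reactant and the product, each at its lowest located minimum at B3LYP-D3(BJ)/def2-SVP in the gas phase. The first pair carries a -55.1 kcal/mol reaction energy in electronic energy between the reactant and the product, each at its lowest located minimum at PBE0-D3(BJ)/def2-SVP//B3LYP-D3(BJ)/def2-SVP in the gas phase and a -50.5 kcal/mol reaction energy in electronic energy between the reactant and the product, each at its lowest located minimum at PBE0-D3(BJ)/def2-TZVP//B3LYP-D3(BJ)/def2-SVP in the gas phase. The second pair carries a -49.2 kcal/mol reaction energy in electronic energy between the reactant and the product, each at its lowest located minimum at M06-2X/6-31G(d)//B3LYP-D3(BJ)/def2-SVP in the gas phase and a -45.3 kcal/mol reaction energy in electronic energy between the reactant and the product, each at its lowest located minimum at M06-2X/6-311+G(d,p)//B3LYP-D3(BJ)/def2-SVP in the gas phase. The remaining level gives the step a -46.7 kcal/mol reaction energy in electronic energy between the reactant and the product, each at its lowest located minimum at ωB97M-V/def2-TZVP//B3LYP-D3(BJ)/def2-SVP in the gas phase.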